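Student: How high is the barrier when `[CH2:9]=[CH:2]/[CH:3]=[C:7](\[CH:5]=[CH2:6])c1ccncc1` closes to `C1=CC(c2ccncc2)=CCC1`, and what does the saddle point look like?

The forecaster thought on seeing the structures of a thermal ring closure of a triene with six pi electrons. To the forecaster the pyridyl group on the inner carbon C7 would be conjugated with the carbon chain on both sides of the reaction. It reasoned that such a group should neither help nor hurt the transition state by any pronounced amount. The forecaster judged the two unsubstituted methylene ends to be easy to bring together, so it expected a barrier close to that of the parent triene or slightly raised. For the geometry the forecaster argued that the saddle point would be reached while the two ends were still well apart, so the new bond should be long there. The forecaster also reasoned that a sigma bond would replace a pi bond with release of energy. From that and from the long contact it expected a transition state like the reactant, an early one.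

Now let us walk through the drawn structures. In `c1cc(/[C:7](=[CH:3]/[CH:2]=[CH2:9])[CH:5]=[CH2:6])ccn1` the chain runs from C9 through C2, C3, C7 and C5 to C6, and C7 bears the pyridyl ring. C9-C6 forms, and the chain becomes the ring of `c1cc([C:7]2=[CH:5][CH2:6][CH2:9][CH:2]=[CH:3]2)ccn1`. C9-C2 drops to a single bond, as do C3-C7 and C5-C6. C2-C3 rises to a double bond, and so does C7-C5.

Start with the geometry of the new bond. The optimised saddle point has a C9-C6 distance of 2.27 Å at the transition state, against a C9-C6 distance of 1.53 Å at the product end of the path. On this length, the blind forecast of 2.15 Å for C9-C6 at the transition state came out 0.12 Å too short, which counts as a hit. The structure carries a single imaginary frequency of 574i cm-1, and the path runs in one stage.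

How far have the bonds come at that point? A word on the measures: the bond orders are of Wiberg's kind, in the IAO basis and the charges are IAO charges, at B3LYP-D3(BJ)/def2-SVP. The calculation finds a bond order of 0.41 for C9-C6 at the transition state, and C9-C6 has covered 39% of the way to its product bond order. Among the bonds drawn double in the triene there are a bond order of 1.48 for C9-C2, a bond order of 1.38 for C3-C7 and a bond order of 1.50 for C5-C6. The two bonds drawn single in the triene show a bond order of 1.44 for C2-C3 and a bond order of 1.37 for C7-C5. The methylene ends carry -0.28 e on C9 at the reactant end of the path and -0.28 e on C6; at the saddle point they carry -0.27 e on C9 at the transition state and -0.27 e on C6. As for where the saddle point lies along the path, the blind forecast that the transition state would be early holds: the transition state is early.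

That leaves your question about the energies. The convention comes in one sentence: what follows is electronic energy at ωB97M-V/def2-TZVP on geometries from B3LYP-D3(BJ)/def2-SVP in the gas phase wherever nothing else is named, with each barrier counted from the minimum at the reactant end of the path. Between the open triene and the ring the computed result is a -23.0 kcal/mol reaction energy in electronic energy between the minima at the two ends of the path at ωB97M-V/def2-TZVP//B3LYP-D3(BJ)/def2-SVP in the gas phase. The climb to the saddle point comes out as a barrier of 27.7 kcal/mol in electronic energy above the minimum at the reactant end of the path at ωB97M-V/def2-TZVP//B3LYP-D3(BJ)/def2-SVP in the gas phase. The blind forecast of 29.0 kcal/mol for the barrier in electronic energy above the minimum at the reactant end of the path at ωB97M-V/def2-TZVP//B3LYP-D3(BJ)/def2-SVP in the gas phase came out 1.3 kcal/mol too high, which counts as a hit.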